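Two molecules enter both paths. One is `C/[N+:1]([CH2-:6])=[CH:3]\C`, a chain of three atoms with the methylene end C6 and the methyl-bearing C3 joined through N1, which carries a methyl group of its own. The other is the alkyne `C[C:4]#[C:9]c1cccnc1`, whose triple bond C4-C9 has a methyl group on C4 and a pyridine ring on C9. Each end of the chain must bond to one alkyne carbon, and there are two ways to pair them.

Path 2 pairs C3 with C9 and C6 with C4, as drawn in `C/[N+:1]([CH2-:6])=[CH:3]\C.C[C:4]#[C:9]c1cccnc1>>C[N:1]1[CH2:6][C:4](C)=[C:9](c2cccnc2)[C@H:3]1C`. Here C3-C9 and C6-C4 form, and the pyridine ring ends up on the ring carbon bonded to C3. The product is `CC1=C(c2cccnc2)[C@@H](C)N(C)C1`. Path 1 swaps the partners, as drawn in `C/[N+:1]([CH2-:6])=[CH:3]\C.C[C:4]#[C:9]c1cccnc1>>C[N:1]1[CH2:6][C:9](c2cccnc2)=[C:4](C)[C@H:3]1C`. Here C3-C4 and C6-C9 form, the two methyl-bearing carbons become neighbours, and the pyridine ring ends up on the ring carbon bonded to the methylene C6. The product is `C[C:4]1=[C:9](c2cccnc2)[CH2:6][N:1](C)[C@@H:3]1C`. Each product holds a five-membered ring of N1, C3, C6, C4 and C9, with a double bond between C4 and C9. On both paths C3-N1 drops to a single bond. Two bonds form in each case, and the pairing is what differs.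

That leaves three questions open. What do the forming bonds look like at each transition state? What barrier does each path have? And does the difference in pairing show in the reaction energy as well?

Start with path 2, where the reacting atoms form a ring of five atoms at the transition state. Of the two new contacts, C3-C9 at the transition state of path 2, 2.73 Å, is longer than C6-C4, 2.46 Å. Bond orders give a second view of the same structure: bond orders are Wiberg bond orders in the IAO basis, at B3LYP-D3(BJ)/def2-SVP. On that gauge, C3-C9 stands at 10% of its change in bond order at the transition state of path 2, and C6-C4 stands at 18% of its change in bond order.

Path 1 also has a ring of five reacting atoms at its transition state, with the partners swapped. Of its two new contacts, C3-C4 at the transition state of path 1, 2.49 Å, is shorter than C6-C9, 2.61 Å. In bond order, C3-C4 stands at 20% of its change in bond order at the transition state of path 1, and C6-C9 stands at 15% of its change in bond order. Where do these two saddle points stand along their paths? The transition state is early in both paths.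

The second question needs energies. Here the level is ωB97M-V/def2-TZVP//B3LYP-D3(BJ)/def2-SVP in the gas phase, energies are told in electronic energy and a barrier is measured from the separated molecules, save where something else is named. For the two transition states, from path 2 to path 1 the barrier in electronic energy above the separated molecules at ωB97M-V/def2-TZVP//B3LYP-D3(BJ)/def2-SVP in the gas phase goes up by 1.8 kcal/mol, from -2.6 kcal/mol to -0.8 kcal/mol. Path 2 is favoured over path 1, of the paths computed.

The third question turns to the two five-membered rings themselves. The products hold the same atoms in different arrangements, with the pyridine ring and the methyl groups placed as drawn above. What reaction energy does each path have? The reaction energy in electronic energy between the separate, relaxed molecules of the two sides at ωB97M-V/def2-TZVP//B3LYP-D3(BJ)/def2-SVP in the gas phase on path 2, -90.2 kcal/mol, and that on path 1, -90.1 kcal/mol, are about the same.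

One last pair of numbers remains, from the method that supplied the geometries. What barriers does it give for these two transition states? The barrier in electronic energy above the separated molecules at B3LYP-D3(BJ)/def2-SVP in the gas phase on path 2, -6.3 kcal/mol, is lower than that on path 1, -4.0 kcal/mol.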